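`CCO[C:1]1=[CH:3][CH:7]=[CH:5][C:6](C)(C)[S:4]1`

Ring first. C1 carries the ethoxy group and is bonded to S4. C6 carries two methyl groups and is bonded to S4 as well, so sulfur links the two substituted ring carbons. The drawn ring has six members, with C3, C7 and C5 as the three ring CH carbons between C1 and C6. The step as drawn: `CCO[C:1]1=[CH:3][CH:7]=[CH:5][C:6](C)(C)[S:4]1>>CCO[C:1](/[CH:3]=[CH:7]\[CH:5]=[C:6](C)C)=[S:4]`

The step drawn here, read from left to right, is a six-electron ring opening of a 2H-thiopyran, in which the bond from sulfur to the saturated ring carbon breaks, to an open-chain thiocarbonyl compound with a cis middle double bond.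

Reading the two sides bond by bond: S4-C6 breaks. S4-C1 rises to a double bond, C3-C1 drops to a single bond, C7-C3 rises to a double bond, C5-C7 drops to a single bond, and C6-C5 rises to a double bond. In the open chain, C1 keeps the ethoxy group and C6 ends the chain with its two methyl groups.

Geometries: the saddle point and the minima on both sides were optimised at B3LYP-D3(BJ)/def2-SVP, and every other level is a single point on those structures. Open questions for these notes: how high is the saddle point above the ring, what does each level give for it, and which side of the step comes out lower?

For the record, energies are given in electronic energy at B3LYP-D3(BJ)/def2-SVP in the gas phase, unless something else is named, and a barrier is counted from the reactant at its lowest located minimum. The geometry's own level gives a 16.4 kcal/mol barrier in electronic energy above the reactant at its lowest located minimum at B3LYP-D3(BJ)/def2-SVP in the gas phase. The first single point, on the same basis set, comes to a 19.7 kcal/mol barrier in electronic energy above the reactant at its lowest located minimum at PBE0-D3(BJ)/def2-SVP//B3LYP-D3(BJ)/def2-SVP in the gas phase. Next comes a 23.5 kcal/mol barrier in electronic energy above the reactant at its lowest located minimum at M06-2X/6-31G(d)//B3LYP-D3(BJ)/def2-SVP in the gas phase. The same functional on another basis set gives a 23.4 kcal/mol barrier in electronic energy above the reactant at its lowest located minimum at M06-2X/6-311+G(d,p)//B3LYP-D3(BJ)/def2-SVP in the gas phase. The remaining single point comes to a 23.5 kcal/mol barrier in electronic energy above the reactant at its lowest located minimum at ωB97X-D/6-311+G(d,p)//B3LYP-D3(BJ)/def2-SVP in the gas phase.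

Now the two ends of the step. Ring and open chain start with a reaction energy of -1.3 kcal/mol in electronic energy between the separate, relaxed molecules of the two sides at B3LYP-D3(BJ)/def2-SVP in the gas phase. The single points, in the same order, begin with a reaction energy of 3.0 kcal/mol in electronic energy between the separate, relaxed molecules of the two sides at PBE0-D3(BJ)/def2-SVP//B3LYP-D3(BJ)/def2-SVP in the gas phase. Then there is a reaction energy of 3.0 kcal/mol in electronic energy between the separate, relaxed molecules of the two sides at M06-2X/6-31G(d)//B3LYP-D3(BJ)/def2-SVP in the gas phase. After that stands a reaction energy of 3.8 kcal/mol in electronic energy between the separate, relaxed molecules of the two sides at M06-2X/6-311+G(d,p)//B3LYP-D3(BJ)/def2-SVP in the gas phase. The final entry is a reaction energy of 2.2 kcal/mol in electronic energy between the separate, relaxed molecules of the two sides at ωB97X-D/6-311+G(d,p)//B3LYP-D3(BJ)/def2-SVP in the gas phase.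

How far does each barrier sit from the geometry's own level? Taking the levels in the same order again, set against B3LYP-D3(BJ)/def2-SVP, PBE0-D3(BJ)/def2-SVP//B3LYP-D3(BJ)/def2-SVP raises the barrier, counted from the reactant at its lowest located minimum, by 3.3 kcal/mol, both in electronic energy in the gas phase. For the next one, set against B3LYP-D3(BJ)/def2-SVP, M06-2X/6-31G(d)//B3LYP-D3(BJ)/def2-SVP raises the barrier, counted from the reactant at its lowest located minimum, by 7.1 kcal/mol, both in electronic energy in the gas phase. On the other basis set of that pair, set against B3LYP-D3(BJ)/def2-SVP, M06-2X/6-311+G(d,p)//B3LYP-D3(BJ)/def2-SVP raises the barrier, counted from the reactant at its lowest located minimum, by 7.0 kcal/mol, both in electronic energy in the gas phase. Finally, set against B3LYP-D3(BJ)/def2-SVP, ωB97X-D/6-311+G(d,p)//B3LYP-D3(BJ)/def2-SVP raises the barrier, counted from the reactant at its lowest located minimum, by 7.1 kcal/mol, both in electronic energy in the gas phase.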